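The forecaster's first thought on seeing `C1[N:7]2[C@@H](CC[C@@H]2c2ccc(cc2)Sc2ccncc2)CCC1.CNC(=O)[CH2:3][Cl:1]>>CNC(=O)[CH2:3][N@@+:7]12CCCC[C@@H]1CC[C@@H]2c1ccc(Sc2ccncc2)cc1.[Cl-:1]` was that two neutral molecules would have to develop a separation of charge with nothing to stabilise it, which should make the step difficult. The step is a halide displacement at carbon by a tertiary amine.

The substrate holds a five-membered ring fused to a six-membered ring. N7 belongs to both rings and is bonded to three carbons. In the chloroacetamide, C3 carries Cl1 and the amide carbonyl carbon. The N7-C3 bond forms and the C3-Cl1 bond breaks, giving a positively charged nitrogen and a chloride ion.

The forecaster pictured N7 attacking C3 from the back side. The forecaster reasoned that the amide carbonyl should make C3 more electrophilic. The forecaster argued that the benzylic carbon and the ring-fusion carbon beside N7 should obstruct the approach to C3. That obstruction should raise the energy and keep the forming bond somewhat long. The forecaster thought the amine would remain strongly basic. The forecaster assumed that joining two molecules into one would add a further free-energy cost to the electronic barrier. For the geometry, the carbon-chlorine bond was expected to be stretched well beyond its normal length. The forming N7-C3 bond was expected to be advanced but clearly longer than a finished bond.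

How high is the step, and how far have the two bonds changed at the saddle point? The neural network potential OrbMol v2 yielded both geometries and energies. The measure is gas-phase free energy (Grimme's treatment of low modes, at 298 K and 1 atm), from the separated molecules, except where stated. For the step as drawn, the calculation shows a 36.5 kcal/mol barrier. The blind guess of 33.0 kcal/mol for the barrier proved 3.5 kcal/mol too low. A single initial conformer stands behind the barrier.

GFN2-xTB yielded the Wiberg bond orders and the charges. On the distribution of charge between the two reactants, the substrate has given up charge at the transition state and the chloroacetamide has taken up charge at the saddle point. The same saddle point carries an N7-C3 bond order of 0.36 in the transition state and a C3-Cl1 bond order of 0.50.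

The geometries complete the description of each bond. The optimised structures have N7-C3 at 1.51 Å in the path's last minimum and N7-C3 at 2.04 Å in the transition structure. The forecast of 2.02 Å for N7-C3 came out 0.02 Å too short. On the side of the leaving chloride, the computation returns C3-Cl1 of length 1.79 Å in the path's first minimum and C3-Cl1 at 2.32 Å in the transition state. The forecast of 2.38 Å for C3-Cl1 proved 0.06 Å too long. The potential approximates ωB97M-V in def2-TZVPD.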